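A: On seeing `C[c:6]1[cH:9][c:1](O)[c:8](C)o1` turn into `C[C:6]12[CH:9]=[C:1](O)[C:8]1(C)O2`, the forecaster thought of a ring contraction to a bicyclic valence isomer. The drawn structures show it plainly. C6 and C8 both sit next to the ring oxygen, each carries a methyl group, and C8-C6 forms. The five-membered ring becomes a four-membered carbon ring sharing an edge with a three-membered ether ring.

B: And the hydroxy group?

A: It stays on C1, in reactant and product alike. The labelled reaction is `C[c:6]1o[c:8](C)[c:1](O)[cH:9]1>>C[C:6]12O[C:8]1(C)[C:1](O)=[CH:9]2`.

B: How did the forecaster get from there to a barrier?

A: The forecaster reasoned that this is a four-electron closure of the diene part of the ring. It thought that such a closure would be orbitally disfavoured, so that the electronic cost should be high from the start. The forecaster argued that the fused product framework would be costly to build. It reasoned that the reactant would give up the stabilisation of its cyclic conjugation.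

B: Did the substituents count for anything in that reasoning?

A: The forecaster judged that the methyl groups and the hydroxy group would change the matter only slightly. It concluded that none of them could offset the two costs.

B: So a product high above the reactant was expected. What was made of that for the saddle point?

A: The forecaster inferred that the transition state should look like the product. It pictured C6 and C8 pulled inside their nonbonded separation, and it guessed the length of the forming bond from that. The barrier was expected to be that of a disfavoured valence isomerisation of such a ring.

B: Then to the calculation. Begin with the geometry, please. Is it a proper saddle point?

A: The optimised structure has a single imaginary frequency of 663i cm-1. It shows a C8-C6 distance of 1.97 Å at the transition state, against a C8-C6 distance of 1.46 Å at the product end of the path. On that length, the blind forecast of 2.00 Å for C8-C6 at the transition state came out 0.03 Å too long, which counts as a hit.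

B: A distance alone does not tell how much bond there is. What do the bond orders say?

A: A word on definitions: bond orders are Wiberg bond orders in the IAO basis and charges are IAO charges, at B3LYP-D3(BJ)/def2-SVP. The saddle point carries a bond order of 0.40 for C8-C6 at the transition state, and C8-C6 has made 35% of its change in bond order.

B: And the three ring bonds that only change their order?

A: In the calculation there is a bond order of 1.02 for C8-C1 and a bond order of 1.02 for C6-C9. Between them stands a bond order of 1.57 for C1-C9.

B: Do these changes come in separate phases?

A: Along the path the bonds change in one stage.

B: What of the two carbons that join? Do they keep their charges?

A: The starting ring has C8 with a charge of 0.08 e at the reactant end of the path and C6 with a charge of 0.18 e. The saddle point has C8 with a charge of -0.11 e at the transition state and C6 with a charge of 0.40 e.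

B: Where, then, does the saddle point lie along the path?

A: The blind forecast that the transition state would be late does not hold: the saddle point is early.

B: Now the energies. Under which convention?

A: Throughout, energies are given in electronic energy at ωB97M-V/def2-TZVP//B3LYP-D3(BJ)/def2-SVP in the gas phase, unless something else is named, and a barrier is counted from the minimum at the reactant end of the path. For the two ends of the path the computed result is a reaction energy in electronic energy between the minima at the two ends of the path at ωB97M-V/def2-TZVP//B3LYP-D3(BJ)/def2-SVP in the gas phase that comes to 56.9 kcal/mol.

B: How high is the climb, and does the functional matter?

A: With the optimisation functional itself one finds a barrier in electronic energy above the minimum at the reactant end of the path at B3LYP-D3(BJ)/def2-SVP in the gas phase that comes to 98.7 kcal/mol. A second functional yields a barrier in electronic energy above the minimum at the reactant end of the path at M06-2X/def2-TZVP//B3LYP-D3(BJ)/def2-SVP in the gas phase that comes to 98.1 kcal/mol. The third returns a barrier in electronic energy above the minimum at the reactant end of the path at ωB97M-V/def2-TZVP//B3LYP-D3(BJ)/def2-SVP in the gas phase that comes to 96.5 kcal/mol.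

B: And the verdict on that height?

A: The blind forecast of 68.0 kcal/mol for the barrier in electronic energy above the minimum at the reactant end of the path at ωB97M-V/def2-TZVP//B3LYP-D3(BJ)/def2-SVP in the gas phase came out 28.5 kcal/mol too low.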